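Groups at the reacting atoms, read straight off the drawing: `C/[N+:3]([CH2-:9])=[CH:1]\C#N.Cl[C:6]#[CH:7]>>C[N:3]1[CH2:9][CH:7]=[C:6](Cl)[C@@H:1]1C#N`. The ylide `C/[N+:3]([CH2-:9])=[CH:1]\C#N` has three atoms to watch. N3 in the middle carries a methyl group and a formal positive charge. C9 on one side is a methylene end with a formal negative charge, two hydrogens and nothing else. C1 on the other side is joined to N3 by a double bond and carries one hydrogen and a cyano group. So the two carbon ends of the ylide differ: one has the cyano group right on it, the other has no substituent at all. The alkyne `Cl[C:6]#[CH:7]` is a terminal one: C6 carries chlorine, C7 carries hydrogen, and C6-C7 is a triple bond. Its two ends differ as well. The product is `C[N:3]1[CH2:9][CH:7]=[C:6](Cl)[C@@H:1]1C#N`.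

The step drawn here, read from left to right, is a 1,3-dipolar cycloaddition of an azomethine ylide to an alkyne.

Note to self on what the drawings demand. Two bonds form. C1-C6 is a new bond, and it joins the cyano-bearing carbon of the ylide to the chlorine-bearing carbon of the alkyne. C9-C7 is the other new bond, and it joins the methylene end to the hydrogen-bearing carbon. Going round the product: N3, C9, C7, C6, C1, back to N3. That is a five-membered ring, closed by the new bonds. C6-C7, triple in the alkyne, is a double bond in the product, now inside the ring, with chlorine still on C6 and hydrogen still on C7. C9-N3 is a single bond in both drawings. The carbon-nitrogen double bond at C1 is drawn as a single bond in the product, and both formal charges are gone there, which leaves N3 a neutral ring nitrogen with its methyl group. Every substituent comes through: methyl on N3, cyano and hydrogen on C1, chlorine on C6. C1 now has four different groups, hydrogen, cyano, N3 and C6, and the product is drawn with one configuration there. The chlorine and the cyano group stand on neighbouring ring atoms, C6 and C1, and C9 remains a methylene, now a ring member between N3 and C7.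

A bond's progress is the share made of its change in Wiberg bond order from end to end of the path; the energies, electronic, in the gas phase, at B3LYP-D3(BJ)/def2-SVP, count from the complex of the two partners. 5.3 kcal/mol is the barrier, -74.0 kcal/mol the reaction energy. The saddle point has C1-C6 at 2.50 Å (bond order 0.18) and C9-C7 at 2.46 Å (bond order 0.21). There the two forming bonds have come 19% of their way on the mean; in its class, 123 steps computed alike, the median is 21% and eight of ten lie between 15% and 23%: this step lies inside that span. Cut in two at their median reaction energy, -67.2 kcal/mol, these steps part so: the more downhill half has its saddle points at a median of 19%, the other half at 22%: in this class the bonds have come less far at the saddle points of the more downhill steps; this step is of the more downhill half. Three classes, computed alike and ordered by their median reaction energies, each with that median and, behind it, the median of how far the bonds have come at its saddle points: this step's own class, 123 steps: -67.2 kcal/mol, 21%; 2,117 steps of the kind a Claisen-type [3,3]-sigmatropic rearrangement of an allyl vinyl or allyl aryl ether, sulfide or amine: -16.3 kcal/mol, 44%; 158 steps of the kind a loss of carbon monoxide from a furan-2,3-dione to an alpha-oxoketene: +18.8 kcal/mol, 69%. Eight of ten or more of the steps of this step's class keep within 6 points of its median; allow for as much on a next step of the class; less far the more downhill that next step is.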